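Let us draw the starting molecule on the board, `CC(NNO)C(N)=O`, and label the atoms we need: `C[CH:8]([C:1](N)=O)[NH:5][NH:7]O`. In step 1 C1-Ha forms and C8-C1 and N7-Ha break. What does that leave behind? We read the drawing. C8 is the carbon in the middle. It bears a methyl group, a hydrogen of its own, the carboxamide carbon C1 and the nitrogen N5. N5 is bonded to N7, and N7 bears a hydroxyl group and Ha. On the product side C1 is off C8 and holds Ha in its place. The carboxamide group has become a molecule of its own, formamide, `NC=O`, with labels `N[CH:1]=O`. What remains is the chain of methyl group, C8, N5, N7 and hydroxyl group: `C[CH-]/[NH+]=N/O`, with labels `C[CH-:8]/[NH+:5]=[N:7]/O`. It is drawn with a formal negative charge on C8 and a formal positive charge on N5, and N7-N5 rises to a double bond in the drawing. One molecule has become two, and every atom of the reactant is in one of them.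

Now the saddle point of this step. The reacting atoms C1, Ha, N7, N5 and C8 form a ring of five atoms there. How long are the bonds around Ha, and how long is the carbon-carbon bond? The optimised structure has C1-Ha at 1.33 Å and C8-C1 at 2.09 Å and N7-Ha at 1.38 Å at the saddle point of step 1. Lengths are one measure and bond orders are a second one, and here by bond order is meant the Wiberg bond order in the IAO basis, by charge the IAO charge, at B3LYP-D3(BJ)/def2-SVP on the data set's geometries. For the bonds to Ha and for the carbon-carbon bond we get a bond order of 0.49 for C1-Ha at the saddle point of step 1, a bond order of 0.39 for C8-C1 and a bond order of 0.41 for N7-Ha. And the two backbone bonds of the ring, of which the drawing of the products makes one single and one double? The calculation finds a bond order of 1.26 for C8-N5 at the saddle point of step 1 and a bond order of 1.15 for N7-N5. Which of the two breaking bonds has changed by the greater share? For that we lack the bond orders on the two sides, and the question stays open. What do the two formal charges of the drawing amount to in the molecule on its own? That stays open too.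

We want to use our labels in the next step as well, and that needs a word.

An atom keeps its label through the whole chain. Among like atoms of a molecule, which one carries a label on is our convention, no finding.

Now the second step, with `C[CH-:8]/[NH+:5]=[N:7]/O` and `N[CH:1]=O` as its reactants. In step 2 C8-Ha and N7-C1 form and C1-Ha breaks. We read the drawings. In formamide, C1 bears Ha, an amino group and the carbonyl oxygen. In the other molecule, C8 is the carbon with the formal negative charge, N7 is the nitrogen with the hydroxyl group, and N5 is bonded to both. In the product Ha is on C8 and C1 is on N7, so formamide has been taken up at the two outer atoms of that unit of three. The product is one molecule, `CCNN(O)C(N)=O`, with labels `C[CH2:8][NH:5][N:7](O)[C:1](N)=O`. What can we read off it? C8 is now the methylene carbon of an ethyl group on N5. The formal charges are gone, and the bond between the two nitrogens is drawn single. N7 bears the hydroxyl group and the carboxamide carbon C1.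

How long are the three changing bonds at this saddle point? We find C8-Ha at 1.43 Å and N7-C1 at 2.01 Å and C1-Ha at 1.33 Å at the saddle point of step 2. The bond orders come out as a bond order of 0.41 for C8-Ha, a bond order of 0.42 for N7-C1 and a bond order of 0.50 for C1-Ha. One backbone bond is drawn single on both sides of this step, and for it we have a bond order of 1.25 for C8-N5.

What has this chain of steps done to the skeleton as a whole?

From the first structure to the last, by the labels: C8-Ha and N7-C1 are there at the end and were not at the start; C8-C1 and N7-Ha were there at the start and are not at the end; C1-Ha forms and breaks again on the way.

Only now do we ask how high all this lies.

All energies here are electronic energies, without zero-point or thermal corrections, at B3LYP-D3/TZVP in the gas phase; a barrier counts from the side before its step, each molecule optimised on its own. The RGD1 data set reports no path followed from any of these saddle points at a DFT level: it tied each to its reaction by a trained classifier; the energies, at B3LYP-D3/TZVP, are the set's; the bond orders and charges, at B3LYP-D3(BJ)/def2-SVP on its geometries, are ours.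

We have joined these steps, which the data set holds as separate entries: one entry's product side is the next entry's reactant side, and its energies in the two entries agree within 0.05 kcal/mol. The numbers do not say that a molecule would take this road. Step by step, in kcal/mol from the starting molecule, a minus sign for below: barrier 59.5, saddle point 59.5, products 38.3; barrier 19.0, saddle point 57.3, product -3.1.

How is the height of the second saddle point made? The products of step 1 lie 38.3 kcal/mol above the starting molecule; step 2's barrier is 19.0 kcal/mol; so its saddle point lies 57.3 kcal/mol above the starting molecule. On the top of this road: the highest point of this chain is the saddle point of step 1, 59.5 kcal/mol above the starting molecule. Next, the largest rise from a point of this chain to a later saddle point is 59.5 kcal/mol, from the starting molecule to the saddle point of step 1. On the last structure: this chain ends 3.1 kcal/mol below the starting molecule. And on whether one step can be singled out: step 1's barrier, 59.5 kcal/mol, is the largest, but the largest rise to step 2's saddle point lies within 3.0 kcal/mol of it: no step of this chain is called the slowest.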